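Exam question: which bonds change in this step, and how far is its barrier corrected, for the step itself and for a further step of its class? As drawn in `N[C:4](=[O:9])[C:7](=O)[C:2](N)=O>>N[C:4]([O:9][C:2](N)=O)=[C:7]=O`, an amino group and a carbonyl oxygen sit on C4, an amino group and a carbonyl oxygen sit on C2, and C7 between them bears a carbonyl oxygen of its own. A carbon-oxygen bond forms, a carbon-carbon bond breaks, a carbon-carbon single bond becomes a double bond and a carbon-oxygen double bond becomes a single bond: this pattern the step shares with the other members of its class, steps that start from one molecule, all from two public data sets, all recomputed at one level. The class takes in which changing bonds share an atom and leaves out all else in a structure; in size the members go up to 10 non-hydrogen atoms. The reactant is a chain of three carbonyl carbons, with a ketone at C7 and an amide at each end; O9 is the carbonyl oxygen of the amide at C4. C2-O9 forms, and C7-C2 breaks: C2, with its amino group and its carbonyl oxygen, passes from C7 to O9. C7-C4 rises to a double bond, and C4-O9 drops to a single bond. At the saddle point, C2, C7, C4 and O9 are the reacting atoms of a ring of four atoms. The product is a ketene: C7 now bears C4 and its oxygen by two double bonds, C4 bears the amino group and O9, and O9 joins C4 to C2, now the carbonyl carbon of a carbamate group. The two barriers told here count from the minimum at the reactant end of the path; in this class one molecule passes through the saddle point; all at B3LYP-D3(BJ)/def2-SVP in the gas phase, the geometries and harmonic frequencies too. Zero-point energy is what a molecule's vibrations keep at absolute zero; a barrier takes in its change from starting point to saddle point. This step has an electronic barrier of 70.2 kcal/mol; with zero-point energy it stands at 67.6 kcal/mol: a correction of -2.6 kcal/mol. 244 steps of the class are counted: their median correction is -2.4 kcal/mol, and four of five run from -3.3 kcal/mol to -1.3 kcal/mol; this step's correction lies inside that range. An estimate for a further step of the class: its electronic barrier with 2.4 kcal/mol taken off, give or take 1.1 kcal/mol; at least four counted steps in five bear that out. 70.2 kcal/mol less 2.4 kcal/mol leaves 67.8 kcal/mol; computed: 67.6 kcal/mol; the gap, 0.2 kcal/mol, lies inside the margin.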